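In `O=[C:9]=[CH:4]Cl.FC(F)[CH:8]=[O:7]>>O=[C:9]1[C@@H:4](Cl)[C@@H:8](C(F)F)[O:7]1` the bonds to be made are C4-C8 and C9-O7, and what is given up is the second link of two double bonds, one in each molecule. The step drawn here, read from left to right, is a [2+2] cycloaddition of a ketene with a carbonyl compound to a beta-lactone.

The left-hand molecule is chloroketene, `O=[C:9]=[CH:4]Cl`. C9 is the central carbon of the ketene: it holds a double bond to an unlabelled oxygen and a double bond to C4, and it carries no hydrogen. C4 is the end carbon, and it carries one chlorine and one hydrogen. The right-hand molecule is difluoroacetaldehyde, `FC(F)[CH:8]=[O:7]`. Its carbonyl group is made up of C8 and O7. C8 carries one hydrogen and a difluoromethyl group, and O7 has no bond beyond its double bond to C8. Neither molecule has a ring, and neither has a formal charge.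

The new bonds pair the atoms across the two molecules: carbon C4 bonds to carbon C8, and carbon C9 bonds to oxygen O7. C4-C9 drops to a single bond. C8-O7 drops to a single bond. The unlabelled oxygen on C9 takes no part in the bond changes and is still a carbonyl oxygen as drawn.

The product, `O=[C:9]1[C@@H:4](Cl)[C@@H:8](C(F)F)[O:7]1`, has a new four-membered ring. In it C9 bears the carbonyl oxygen, C4 and O7. C4 bears chlorine, hydrogen, C9 and C8. C8 bears hydrogen, the difluoromethyl group, C4 and O7. O7 is the ring oxygen between C8 and C9. C4 and C8 are stereocentres, and the drawing gives one defined configuration at each.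

Counted from the separated molecules: electronic energies, gas phase, geometries from B3LYP-D3(BJ)/def2-SVP throughout. From B3LYP-D3(BJ)/def2-SVP to ωB97M-V/def2-TZVP this step's barrier goes from 21.8 kcal/mol to 28.7 kcal/mol: by +6.9 kcal/mol. For that change the class's median is +4.8 kcal/mol over 357 steps computed alike; eight of ten lie between +3.5 kcal/mol and +6.6 kcal/mol; this step lies over the upper end of that span. A next step of this class computed alike: its barrier at B3LYP-D3(BJ)/def2-SVP plus the class's median, give or take 1.8 kcal/mol, is what to expect at ωB97M-V/def2-TZVP: it held in eight of ten or more of these steps. For this step the sum did not come within the allowance: 26.6 kcal/mol, 2.1 kcal/mol from its barrier at ωB97M-V/def2-TZVP.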